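The forecaster could see the drawn structures, the list of bonds that change, and the level and medium of the calculation to come. No energy, no length and no bond order lay before it. The starting material is `C1C[C@H:1]2[CH2:5][CH2:6][C@@H:9]12`, two four-membered rings that share the bond between C1 and C9. In the labelled form `C1C[C@H:1]2[CH2:5][CH2:6][C@@H:9]12`, the two methylene carbons C5 and C6 bridge C1 and C9 and close one of the two rings. The products are `[CH:1]1=[CH:9]CC1` and `[CH2:5]=[CH2:6]`. To get there, C9-C6 breaks and C5-C1 breaks. C9-C1 rises to a double bond, and C6-C5 rises to a double bond as well. The four reacting atoms make up a ring of four, and no group other than ring carbons and their hydrogens stands on any of them.

From these structures the forecaster reasoned toward a barrier. It reasoned that an even cleavage of both bonds of a four-membered ring should be electronically disfavoured. The forecaster judged that the tension of the two fused rings would make the cleavage cheaper than in a plain four-membered ring. It thought also that the trade of two single bonds for two new double-bond components would leave the step endothermic or close to balanced. The forecaster concluded that the barrier should lie above what pericyclic reactions usually ask.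

On geometry, the forecaster expected an uneven saddle point. It pictured C5-C1 as the bond that would be stretched further, and it pictured C9-C6 as the one that would stay closer to its starting length. Both were expected to lie beyond an ordinary carbon-carbon single bond. The forecaster argued that both bonds would have to stretch appreciably before the new double bonds could give anything back, so it expected a late transition state.

Now the calculation. At the start of the path the calculation gives C9-C6 measuring 1.55 Å at the reactant end of the path and C5-C1 measuring 1.55 Å. The saddle point found between the bicyclic reactant and the two alkenes has a single imaginary frequency of 981i cm-1, and the path runs in one stage. In its geometry the calculation gives lengths of 2.03 Å for C9-C6 and 2.04 Å for C5-C1 at the transition state. The motion along the imaginary mode can be divided between the two bonds: of the stretching of the two breaking bonds in the imaginary mode, C9-C6 makes up 53%.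

How far the bonding has changed needs a convention: by bond order is meant the Wiberg bond order in the IAO basis, by charge the IAO charge, at B3LYP-D3(BJ)/def2-SVP. By that count the calculation gives a C9-C6 bond order of 0.36 at the transition state and a C5-C1 bond order of 0.34. For the other two bonds of the reacting ring it gives a C9-C1 bond order of 1.05 and a C6-C5 bond order of 1.12. As for the two breaking bonds, the two breaking bonds have made 65% of their change in bond order on average. The charges at the saddle point are spread over the four atoms as follows: the calculation gives C9 with a charge of 0.03 e and C1 with a charge of -0.29 e. On the ethylene end it gives C5 with a charge of -0.11 e and C6 with a charge of -0.44 e.

The question of height comes next, and with it the convention for energies: the level is ωB97M-V/def2-TZVP//B3LYP-D3(BJ)/def2-SVP in the gas phase and the energies are given in electronic energy, unless something else is named; a barrier is counted from the minimum at the reactant end of the path. The calculation gives a barrier of 101.3 kcal/mol in electronic energy above the minimum at the reactant end of the path at ωB97M-V/def2-TZVP//B3LYP-D3(BJ)/def2-SVP in the gas phase. Across the whole step it gives a reaction energy of 25.3 kcal/mol in electronic energy between the minima at the two ends of the path at ωB97M-V/def2-TZVP//B3LYP-D3(BJ)/def2-SVP in the gas phase.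

The verdicts can then be taken item by item. On the position of the saddle point along the path: the blind forecast that the transition state would be late holds: this is a late transition state. On the bond C9-C6: the blind forecast of 2.00 Å for C9-C6 at the transition state came out 0.03 Å too short, which counts as a hit. On the bond C5-C1: the forecast of 2.30 Å for C5-C1 came out 0.26 Å too long. On the height of the barrier: the blind forecast of 52.0 kcal/mol for the barrier in electronic energy above the minimum at the reactant end of the path at ωB97M-V/def2-TZVP//B3LYP-D3(BJ)/def2-SVP in the gas phase came out 49.3 kcal/mol too low.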